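`N#C[C:2]1=[C:6](C#N)[C@H:8]2[CH2:9][CH2:1][C@@H:5]1[CH:10]=[C:3]2C(F)(F)F`

Two bonds have to be broken, C8-C9 and C5-C1, in the step drawn as `N#C[C:2]1=[C:6](C#N)[C@H:8]2[CH2:9][CH2:1][C@@H:5]1[CH:10]=[C:3]2C(F)(F)F>>N#C[c:2]1[c:6](C#N)[cH:8][c:3](C(F)(F)F)[cH:10][cH:5]1.[CH2:9]=[CH2:1]`. As drawn, from left to right, this step is a retro-Diels-Alder loss of an alkene from a bicyclooctadiene to an arene. Nothing has to be made between new partners: every pair of atoms bonded in the products is already bonded in the reactant. The reactant is a bicyclic molecule with two bridgehead carbons, C5 and C8, each carrying one hydrogen. Three bridges of two carbons each join these bridgeheads: C2 and C6, drawn with a double bond between them; C10 and C3, also drawn with a double bond; and the methylene carbons C1 and C9, joined by a single bond. Any two of these bridges, with the bridgeheads, make a six-membered ring. The ring of C2, C6, C8, C3, C10 and C5 is the one that stays, and these six carbons make up the arene. The bonds that break are the ones that tie the methylene bridge to the bridgeheads. C1-C9 rises to a double bond, and that bridge leaves as ethene. Within the ring that stays, C8-C6, C8-C3, C2-C5 and C5-C10, drawn single in the reactant, gain double-bond character, while C6-C2 and C10-C3, drawn double in the reactant, become ring bonds of the arene. C2 and C6 each bear a cyano group, C3 bears the trifluoromethyl group, and C10 carries a hydrogen. C8 stands between C6 with its cyano group and C3 with its trifluoromethyl group. C5 stands between C2 with its cyano group and C10 with its hydrogen. C9, bonded to C8, and C1, bonded to C5, each carry two hydrogens. In the arene the cyano groups sit on the adjacent carbons C2 and C6, the trifluoromethyl group sits on C3, and C8, C10 and C5 each hold one hydrogen. How far a bond has come means the share that it has made of its change in Wiberg bond order between the path's two ends; energies are electronic, at B3LYP-D3(BJ)/def2-SVP, in the gas phase, counted from the minimum at the reactant end of the path. 30.9 kcal/mol is the barrier, +1.7 kcal/mol the reaction energy. The saddle point has C8-C9 at 2.11 Å (bond order 0.46) and C5-C1 at 2.15 Å (bond order 0.44). On the mean the two breaking bonds have come 53% of their way at the saddle point; the 125 steps of its class computed alike show a median of 51%, eight of ten between 49% and 53%: this step lies at the upper edge of that span, within a point of its end. These steps split at their median reaction energy, -4.9 kcal/mol: the more downhill half has its saddle points at a median of 50%, the other half at 52%: in this class the bonds have come less far at the saddle points of the more downhill steps; this step is of the less downhill half. Three classes computed alike, in the order of their median reaction energies, each with that median and with the median of how far the bonds have come at its saddle points: a diimide reduction of an alkene, 231 steps: -71.4 kcal/mol, 21%; a transfer of two hydrogens from formic acid to an imine, drawn as one step, 109 steps: -19.2 kcal/mol, 49%; this step's class, 125 steps: -4.9 kcal/mol, 51%. A next step of this step's class has 2 points to allow for around the class's median: eight of ten or more of its steps keep within that; less far the more downhill that next step is.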